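`C[C@H:1](N)[CH2:6][C:5](=O)O`

Notes to self on the ring where everything happens: at the saddle point the reacting atoms C1, H1, C5 and C6 form a ring of four atoms. The full step is `C[C@H:1](N)[CH2:6][C:5](=O)O>>C[C:1](N)=[CH2:6].O=[CH:5]O`. The starting acid `C[C@H:1](N)[CH2:6][C:5](=O)O` has C1 carrying the methyl group, the amino group and H1; C6 is the methylene next to it, and C5 is the carboxyl carbon. Reading the products off: H1 leaves C1, meaning C1-H1 breaks, and it ends up on the carboxyl carbon, where C5-H1 forms. C6-C5 breaks, which cuts the molecule in two. C1-C6 rises to a double bond. What comes out is the enamine `C=C(C)N` and formic acid `O=CO`.

The saddle point and the minima on both sides of it were optimised at B3LYP-D3(BJ)/def2-SVP; the other levels are single points on those structures.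

Questions to keep in mind. How high is the climb for passing a hydrogen across four atoms while a carbon-carbon bond is cut? How far does that number differ when the level is changed? What share of it belongs to the dispersion term?

Convention before any energy: barriers are counted from the minimum at the reactant end of the path; unless something else is named they are given in electronic energy, in the gas phase, at B3LYP-D3(BJ)/def2-SVP.

Shifts come before the barriers. For the dispersion term, at B3LYP-D3(BJ)/def2-SVP, in electronic energy, the D3(BJ) dispersion term moves the barrier, counted from the minimum at the reactant end of the path, by 0.6 kcal/mol, which counts as about the same. For the other level, going from B3LYP-D3(BJ)/def2-SVP to M06-2X/def2-TZVP//B3LYP-D3(BJ)/def2-SVP, in electronic energy in the gas phase, raises the barrier, counted from the minimum at the reactant end of the path, by 3.8 kcal/mol.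

Now the barriers themselves: the barrier in electronic energy above the minimum at the reactant end of the path in the gas phase, always with the saddle point and the minima on both sides as optimised at B3LYP-D3(BJ)/def2-SVP, comes to 69.4 kcal/mol at B3LYP-D3(BJ)/def2-SVP, 70.0 kcal/mol at B3LYP/def2-SVP and 73.2 kcal/mol at M06-2X/def2-TZVP.

Reaction energies get their own paragraph, same order of levels. At the geometry's own level the calculation finds an 18.7 kcal/mol reaction energy in electronic energy between the minima at the two ends of the path at B3LYP-D3(BJ)/def2-SVP in the gas phase. With the dispersion term left out it is a 17.7 kcal/mol reaction energy in electronic energy between the minima at the two ends of the path at B3LYP/def2-SVP//B3LYP-D3(BJ)/def2-SVP in the gas phase. The remaining single point yields a 19.6 kcal/mol reaction energy in electronic energy between the minima at the two ends of the path at M06-2X/def2-TZVP//B3LYP-D3(BJ)/def2-SVP in the gas phase.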